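Could you walk me through this step, `CC[CH:3]=[N+:7]=[N-:8].c1ccc([C:6]#[CH:2])nc1>>CC[C@H:3]1[N:7]=[N:8][CH:2]=[C:6]1c1ccccn1`, from the structures to the barrier?

Gladly, and let us take it slowly, beginning with the ring of atoms in which the bonds change. C3, N7 and N8 form the chain of the diazo partner, `CC[CH:3]=[N+:7]=[N-:8]`. C3 carries the ethyl group and one hydrogen, N7 bears the formal plus charge and N8 the formal minus charge. C6 and C2 are the two alkyne carbons of `c1ccc([C:6]#[CH:2])nc1`. C6 carries the pyridine ring, attached through the ring carbon next to the ring nitrogen, and C2 carries a hydrogen.

Now trace the ring in the drawn product, `CC[C@H:3]1[N:7]=[N:8][CH:2]=[C:6]1c1ccccn1`: C3 is joined to N7, N7 to N8, N8 to C2, C2 to C6, and C6 back to C3. That makes a five-membered ring. The ethyl group stays on C3 and the pyridine ring stays on C6, and the drawing carries no formal charges on N7 or N8 any more.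

Comparing the two sides, two bonds form, C3-C6 and N8-C2. In the drawing, C3-N7 drops to a single bond and C6-C2 drops to a double bond.

As drawn, from left to right, this step is a 1,3-dipolar cycloaddition of a diazo compound to an alkyne.

Two conventions come next, so that every number is clear when we reach it. Here the level is B3LYP-D3(BJ)/def2-SVP in the gas phase, energies are told in electronic energy and a barrier is measured from the complex of the two partners, save where something else is named. Also, by bond order is meant the Wiberg bond order in the IAO basis, by charge the IAO charge. Along the path the bonds change in one stage.

Now we follow the path from the reactant end. Keep your eye on two pairs of atoms, C3 with C6 and N8 with C2. 2% of the way along the stretch of the path in which the bonds change, the electronic energy at B3LYP-D3(BJ)/def2-SVP in the gas phase lies 7.9 kcal/mol above the complex of the two partners; C3-C6 measures 2.64 Å (bond order 0.06), N8-C2 measures 2.69 Å (0.06).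

Where does the transition state lie on the way to C3-C6 and N8-C2? The transition state comes at 33% of the stretch of the path in which the bonds change.

How high is the barrier to joining C3 to C6 and N8 to C2? In the computed profile we meet a barrier that comes to 13.6 kcal/mol above the complex of the two partners, in electronic energy at B3LYP-D3(BJ)/def2-SVP in the gas phase. Beside it stands a barrier that comes to 14.9 kcal/mol above the complex of the two partners, in electronic energy at ωB97M-V/def2-TZVP//B3LYP-D3(BJ)/def2-SVP in the gas phase.

Is the transition state for C3-C6 and N8-C2 early or late? Early or late is judged here by the bond orders: on average the two forming bonds have come 24% of their way at the transition state (early under 40%, late over 60%), which makes it early; the place on the way, in per cent of the stretch, is a second measure.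

Now look at the same two pairs, C3 with C6 and N8 with C2, at that point of the path. 33% of the way along the stretch of the path in which the bonds change, the electronic energy at B3LYP-D3(BJ)/def2-SVP in the gas phase lies 13.6 kcal/mol above the complex of the two partners; C3-C6 measures 2.26 Å (bond order 0.28), N8-C2 measures 2.37 Å (0.24).

The path goes on beyond the point at 33% of that stretch: the energy there is still 67.7 kcal/mol above the minimum at the product end of the path. The calculation gives a -54.1 kcal/mol reaction energy between the minima at the two ends of the path, in electronic energy at B3LYP-D3(BJ)/def2-SVP in the gas phase.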